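`C=C[N:7]=[N+:4]=[N-:2].C[C:8]#[C:5]c1ccccn1>>C=C[n:7]1[n:4][n:2][c:8](C)[c:5]1-c1ccccn1`

`C=C[N:7]=[N+:4]=[N-:2].C[C:8]#[C:5]c1cccnc1>>C=C[n:7]1[n:4][n:2][c:8](C)[c:5]1-c1cccnc1`

The pair shown is made of two reactions of a single class: from left to right as drawn, a 1,3-dipolar cycloaddition of an azide to an alkyne each time.

Same in both: the left-hand side holds vinyl azide, its chain running N7, N4, N2 with the vinyl group on N7, and an alkyne with its triple bond between C5 and C8 and a methyl group on C8. The right-hand side is one molecule, with a five-membered triazole ring whose atoms run N7, N4, N2, C8, C5. Each reaction joins two molecules into one, and every atom of the left-hand side stays. Two new bonds appear on the right, the same in both members: N7-C5 forms and N2-C8 forms. Gone are the triple bond between C5 and C8, now a ring bond, and the azide chain with its formal charges on N4 and N2, the N4-N2 link now a ring bond too.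

The one changed group is the pyridyl group on C5. In the 2-pyridyl member it is attached through the carbon next to the pyridine nitrogen. In the 3-pyridyl member a carbon stands between the attachment carbon and that nitrogen. On both sides of each reaction the group sits directly on C5, an atom whose bonds change: on the alkyne carbon at the left, on the ring carbon next to N7 at the right. The pyridine nitrogen is two bonds from C5 in the 2-pyridyl member and three bonds from C5 in the 3-pyridyl member.

What is compared throughout is the electronic reaction energy at B3LYP-D3(BJ)/def2-SVP; in the solvent model no structure is relaxed again: reactants and products stand as optimised in the gas phase; reaction energies are ranked with their signs, the more negative being the lower, and not ranked at 1.0 kcal/mol or less apart; right-hand side less left-hand side, taken between the separate, relaxed molecules of the two sides: that is either member's reaction energy.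

The 2-pyridyl member has a reaction energy of -72.1 kcal/mol in the gas phase, the 3-pyridyl member one of -67.8 kcal/mol; the difference comes to 4.3 kcal/mol, and the lower value belongs to the 2-pyridyl member.

In a conductor-like polarizable continuum model of acetonitrile the 2-pyridyl member shows a reaction energy of -71.7 kcal/mol, the 3-pyridyl member one of -69.4 kcal/mol; the two differ by 2.3 kcal/mol, with the 2-pyridyl member the lower.

The difference, the 3-pyridyl member's reaction energy less the 2-pyridyl member's, is what a formal exchange would cost or give: the 3-pyridyl member's reaction forwards together with the 2-pyridyl member's backwards.

The step from the gas phase to the conductor-like model of acetonitrile changes the reaction energy of the 2-pyridyl member by +0.4 kcal/mol and that of the 3-pyridyl member by -1.6 kcal/mol: the difference goes from +4.3 kcal/mol to +2.3 kcal/mol, a change of 2.0 kcal/mol.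

The count for this class covers 420 pairs built from 327 reactions: by size, reaction energies shift by 1.2 kcal/mol in the median and differences change by 0.4 kcal/mol; eight in ten differences change by no more than 1.0 kcal/mol; ranking is possible in the gas phase for 264 pairs: in the conductor-like model of acetonitrile the ranking comes out the same in 215, opposite in 1, too close to call in 48; that count includes this pair.

If the pair is a new one of this class, the difference in the conductor-like model of acetonitrile can be put equal to the one in the gas phase, a rule that is off by 1.0 kcal/mol or less eight times out of ten; of the 264 ranked pairs the ranking survives in 215; the 0.4 kcal/mol of a difference compares with 1.2 kcal/mol for a reaction energy on its own: at least double; the 1.0 kcal/mol reflects how the differences scatter, not how accurate the continuum model is.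

Held against that rule, this pair's difference changes by 2.0 kcal/mol, outside the rule's 1.0 kcal/mol; in the gas phase as in the conductor-like model of acetonitrile, the lower reaction energy belongs to the 2-pyridyl member.

How often such an estimate holds was counted on some computed cases of the class; for further cases it may hold less often.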